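Bonds to make and break, using the labels of `C1C[C:4](=[CH2:6])[C:8]1=[CH2:5].C[CH:7]=[S:3]>>C[C@H:7]1[CH2:5][C:8]2=[C:4](CC2)[CH2:6][S:3]1`. C5-C7 forms and C6-S3 forms, each joining a methylene end of the diene to one end of the thiocarbonyl group. In the same step C7-S3 drops to a single bond, C5-C8 drops to a single bond, C4-C6 drops to a single bond, and C8-C4 rises to a double bond. The step drawn here, read from left to right, is a hetero-Diels-Alder reaction of a diene with a thiocarbonyl compound. The four-membered ring of the diene `C=C1CCC1=C` is still there in `C[C@H:7]1[CH2:5][C:8]2=[C:4](CC2)[CH2:6][S:3]1`, and C7 keeps its methyl group as a member of the new six-membered ring with S3.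

The saddle point and the minima on both sides were optimised at B3LYP-D3(BJ)/def2-SVP. This saddle point is endo, and the reacting atoms in it form a ring of six atoms. Every other level here is a single point on those geometries.

What is open: how far does the barrier shift at each other level, and in which direction? How high is it at each one? And what is the reaction energy at each?

Energies are given in electronic energy at B3LYP-D3(BJ)/def2-SVP in the gas phase and a barrier is counted from the separated molecules, unless something else is named. Shifts come before the barriers, one level at a time. To begin, from B3LYP-D3(BJ)/def2-SVP to PBE0-D3(BJ)/def2-TZVP//B3LYP-D3(BJ)/def2-SVP the barrier, counted from the separated molecules, moves by 0.4 kcal/mol: the two values count as about the same; both barriers are in electronic energy in the gas phase. Next, from B3LYP-D3(BJ)/def2-SVP to ωB97M-V/def2-TZVP//B3LYP-D3(BJ)/def2-SVP the barrier, counted from the separated molecules, rises by 6.6 kcal/mol; both barriers are in electronic energy in the gas phase. With the basis set of the geometry's own level kept, from B3LYP-D3(BJ)/def2-SVP to ωB97X-D/def2-SVP//B3LYP-D3(BJ)/def2-SVP the barrier, counted from the separated molecules, rises by 5.1 kcal/mol; both barriers are in electronic energy in the gas phase. With the other basis set, from B3LYP-D3(BJ)/def2-SVP to ωB97X-D/def2-TZVP//B3LYP-D3(BJ)/def2-SVP the barrier, counted from the separated molecules, rises by 7.4 kcal/mol; both barriers are in electronic energy in the gas phase.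

Now the barriers themselves, in the same order of levels: the barrier in electronic energy above the separated molecules in the gas phase, always with the saddle point and the minima on both sides as optimised at B3LYP-D3(BJ)/def2-SVP, comes to 3.2 kcal/mol at B3LYP-D3(BJ)/def2-SVP, 3.6 kcal/mol at PBE0-D3(BJ)/def2-TZVP, 9.8 kcal/mol at ωB97M-V/def2-TZVP, 8.3 kcal/mol at ωB97X-D/def2-SVP and 10.6 kcal/mol at ωB97X-D/def2-TZVP.

The reaction energies go in that order too, from the two reactants to the product. The calculation starts with a reaction energy that comes to -40.7 kcal/mol in electronic energy between the separate, relaxed molecules of the two sides at B3LYP-D3(BJ)/def2-SVP in the gas phase. Next comes a reaction energy that comes to -47.6 kcal/mol in electronic energy between the separate, relaxed molecules of the two sides at PBE0-D3(BJ)/def2-TZVP//B3LYP-D3(BJ)/def2-SVP in the gas phase. After that stands a reaction energy that comes to -43.5 kcal/mol in electronic energy between the separate, relaxed molecules of the two sides at ωB97M-V/def2-TZVP//B3LYP-D3(BJ)/def2-SVP in the gas phase. Then there is a reaction energy that comes to -46.3 kcal/mol in electronic energy between the separate, relaxed molecules of the two sides at ωB97X-D/def2-SVP//B3LYP-D3(BJ)/def2-SVP in the gas phase. The final entry is a reaction energy that comes to -42.3 kcal/mol in electronic energy between the separate, relaxed molecules of the two sides at ωB97X-D/def2-TZVP//B3LYP-D3(BJ)/def2-SVP in the gas phase.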